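You asked how this ring pair turns, and my answer begins with the groups that flank the bond joining the rings. Here is the molecule: `O=C(O)[C@@H]1CCCN(CCN/N=[CH:3]/[c:4]2ccc[cH:8][c:2]2-[c:10]2[c:1]([F:6])ccc(F)[cH:7]2)C1`. Around C2-C10, C4 bears an alkene or imine carbon, C8 bears a hydrogen, C1 bears a fluorine and C7 bears a hydrogen. The imine carbon carries H3 and belongs to a hydrazone arm, which leads through a pair of methylene units to a piperidine ring bearing a carboxylic acid. The fluorinated ring carries a further fluorine on the carbon beside C7. No bond forms or breaks: this is the passage of two joined aromatic rings through one plane. The drawing gives us the neighbours, and it leaves some questions open. Which atoms meet as the rings pass, how far must the rings turn, does the skeleton give way, and what does the passage cost? A neural network potential named OrbMol v2 provided coordinates and energies. Let us begin with the pairing of the ring edges. In the flat form C4 lines up with C7, and C8 with C1. Now follow the turn itself from one end of the path to the other. The twist about C2-C10 passes from about 60° before the turn to 6° at the saddle and to about 60° after the turn. At the transition state the dihedral angle C4-C2-C10-C1 comes to 172°. How tight do the meeting atoms get? At the saddle point, where C4 meets C7, H3···H7 is down to 1.80 Å. At the transition state, where C8 meets C1, H8···F6 is down to 1.95 Å. Does the joining bond stretch during the passage? C2-C10 is 1.49 Å before the turn, 1.51 Å in the transition state and 1.49 Å after the turn. And does the ring edge splay outward at C2? The angle C8-C2-C10 goes from 119° before the turn to 119° in the transition structure and to 118° after the turn. That completes the shape at all three points along the path. The potential approximates ωB97M-V/def2-TZVPD. With the geometry in hand, we can turn to the energy profile. The scale is gas-phase electronic energy, from the first minimum. Do the two ends of the path differ? The end lies at 0.0 kcal/mol against the start, which counts as level. Between them, the passage has a barrier of 14.4 kcal/mol. A single starting conformer lies behind the barrier. Keep in mind that this walk has followed a single route through the plane. A second flat form, C4 beside C1, was left out.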